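Student: Which bonds change when `O=C1CC=CCN1` opens to `[H]/N=C/C=C\CC=O`, and how high is the barrier?

Tutor: Begin with what the drawing shows, `O=[C:8]1CC=C[CH2:9][NH:6]1>>[H]/[N:6]=[CH:9]/C=C\C[CH:8]=O`. The reactant is a six-membered ring. N6 sits between the carbonyl carbon C8 and the ring carbon C9, and N6 carries a hydrogen of its own. C9 bears H9 and is bonded on its other side to a carbon of the ring alkene. In the product the chain is open. C8-N6 breaks, C9-H9 breaks, and C8-H9 forms, so C8 is an aldehyde carbon there. C9-N6 rises to a double bond. The reacting atoms C9, N6, C8 and H9 make a ring of four atoms at the transition state.

From the structures alone, the forecaster reasoned that a hydrogen shift inside so tight a four-centre arrangement would be costly. It reasoned that cleaving a strong amide bond would add to the cost. The forecaster thought that the six-membered ring would offer no relief on opening, and that the nitrogen has no substituent that could stabilise developing charge. Only the ring alkene was expected to help, through conjugation with the emerging imine. The forecaster argued that H9 could reach C8 only once the ring had opened, so it expected C8-N6 to be stretched well beyond a normal bond. The new bond to H9 was expected to be long and partly formed, with H9 shared between the two carbons. By share of bond-order change, the forecaster judged that C8-N6 would be further along than C8-H9.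

The data set of Grambow, Pattanaik and Green gives the saddle point and the energies at B97-D3/def2-mSVP: electronic energies in the gas phase, each side as the set optimised it. Ours, at B3LYP-D3(BJ)/def2-SVP on the set's geometries, are the bond orders (Wiberg, IAO basis), the IAO charges and any energy named at that level. The set checked that the motion of the imaginary mode fits the bonds that change, and it reports no path followed down from the saddle point.

How long are the three bonds at the saddle point? The geometry shows C8-H9 at 1.35 Å and C9-H9 at 1.62 Å and C8-N6 at 1.64 Å at the transition state. For the new bond to hydrogen, the forecast of 1.40 Å for C8-H9 came out 0.05 Å too long, which counts as a hit. For the amide bond, the forecast of 2.00 Å for C8-N6 came out 0.36 Å too long.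

How far has each bond changed? On the two breaking bonds: at the transition state, C9-H9 is further along than C8-N6. In shares, C9-H9 stands at 67% of its change in bond order at the transition state, and C8-N6 stands at 42% of its change in bond order. For the forming bond, C8-H9 stands at 56% of its change in bond order. On C8-N6 against C8-H9: the blind forecast that C8-N6 would be further along than C8-H9 at the transition state has the numbers leaning against it: they put C8-H9 ahead, though not by enough on every measure for a firm call. As for where the saddle point lies between the two sides, this is a central transition state.

Now the energies. The calculation gives a barrier of 80.3 kcal/mol above the reactant. On this height, the blind forecast of 66.0 kcal/mol for the barrier came out 14.3 kcal/mol too low. Comparing the two sides, the calculation gives a reaction energy that comes to 30.2 kcal/mol. For the way back it gives a reverse barrier of 50.1 kcal/mol above the product.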